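`CC[C:8]#[N+:6][CH2-:3].CO[C:2]#[CH:5]>>CC[C:8]1=[N:6][CH2:3][CH:5]=[C:2]1OC`

`CC(C)(C)[C:8]#[N+:6][CH2-:3].CO[C:2]#[CH:5]>>CO[C:2]1=[CH:5][CH2:3][N:6]=[C:8]1C(C)(C)C`

Read from left to right, both reactions drawn here are of one class: each is a 1,3-dipolar cycloaddition of a nitrile ylide to an alkyne.

The single change between the two structures is the group on C8: an ethyl group in the ethyl member, a tert-butyl group in the tert-butyl member. C8 is itself a reacting atom, one that gains a bond in the cycloaddition. All other atoms drawn are common to both reactions. In each member, one molecule is a nitrile ylide: C8 is triply bonded to N6, which bears a formal positive charge, and N6 is singly bonded to C3, a methylene carbon with a formal negative charge. The other molecule, identical in both members, is an alkyne with a methoxy group on C2 and a hydrogen on C5. Two bonds form in both reactions: C8-C2 and C3-C5. No bond is drawn as breaking. C2-C5 is a triple bond in the alkyne and a double bond in the product, and the carbon-nitrogen triple bond of the ylide likewise appears as a double bond. Each product is a neutral five-membered ring holding one nitrogen. Its atoms run C8, N6, C3, C5, C2, with C3 a methylene carbon and C5 still carrying its hydrogen.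

Which barrier is the lower is said only for gaps over 1.0 kcal/mol; every barrier below is an electronic energy in the gas phase; the energies at both levels rest on the geometries optimised at B3LYP-D3(BJ)/def2-SVP; either member's barrier starts from the separated molecules.

At B3LYP/def2-SVP the barrier is 8.8 kcal/mol for the ethyl member and 8.5 kcal/mol for the tert-butyl member: the two lie 0.3 kcal/mol apart, too close to call.

The ethyl member's barrier stands at 4.1 kcal/mol and the tert-butyl member's at 2.6 kcal/mol at B3LYP-D3(BJ)/def2-SVP; the tert-butyl member's is the lower by 1.5 kcal/mol.

Set against B3LYP/def2-SVP, B3LYP-D3(BJ)/def2-SVP moves the ethyl member's barrier by -4.7 kcal/mol and the tert-butyl member's by -5.9 kcal/mol; the gap, the tert-butyl member's barrier less the ethyl member's, goes from -0.3 kcal/mol to -1.5 kcal/mol: a move of 1.2 kcal/mol.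

Over 242 counted pairs, made of 245 reactions of this class, the median size of a barrier's move is 5.9 kcal/mol, that of a gap's move 0.7 kcal/mol; 2.1 kcal/mol or less is the move of eight gaps in ten; where the gap is called at B3LYP/def2-SVP, in 137 pairs, the order holds at B3LYP-D3(BJ)/def2-SVP in 104, turns in 15 and is too close to call in 18; the class's count takes in this pair too.

Should a further pair of this class come up, the estimate of the gap at B3LYP-D3(BJ)/def2-SVP is the gap at B3LYP/def2-SVP, to within 2.1 kcal/mol in eight cases of ten; a single barrier is another matter: its median move, 5.9 kcal/mol, is at least twice the gap's, 0.7 kcal/mol; none of these numbers says how accurate either level is.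

For this pair the gap's move is 1.2 kcal/mol: within the 2.1 kcal/mol that covers eight cases of ten; the order of the two is too close to call at B3LYP/def2-SVP and called at B3LYP-D3(BJ)/def2-SVP, with the tert-butyl member the lower.

How often such an estimate holds was counted on some computed cases of the class; for further cases it may hold less often.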